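Methyl, hydrogen and two hydroxyl groups sit on the reacting carbons of `C[c:8]1o[cH:5][c:3](O)[c:1]1O>>C[C:8]12O[CH:5]1[C:3](O)=[C:1]2O`: C8 bears the methyl group, C5 the hydrogen, and C1 and C3 one hydroxyl group each. The class of this step gathers steps that start from one molecule, drawn from a public data set and recomputed alike, in each of which, as here, a carbon-carbon bond forms, an aromatic carbon-carbon bond becomes a double bond, two aromatic carbon-carbon bonds become single bonds and two aromatic carbon-oxygen bonds become single bonds. The sorting looks at the changing bonds and at which of them share an atom, at nothing beyond in the molecule; the members hold up to 10 non-hydrogen atoms. The reactant is a furan, a five-membered ring of C8, C1, C3, C5 and one oxygen, and that oxygen is bonded to both C8 and C5. As drawn, the ring has its double bonds at C1-C8 and C3-C5, with C1-C3 a single bond between them. C8 and C5 are both neighbours of the oxygen and share no bond in the reactant. In this step C8-C5 forms, a new bond across the ring. C1-C8 drops to a single bond, C3-C5 drops to a single bond, and C1-C3 rises to a double bond. The product `C[C:8]12O[CH:5]1[C:3](O)=[C:1]2O` is bicyclic: a new three-membered ring of C8, C5 and the oxygen shares the new bond with a new four-membered ring of C8, C5, C3 and C1. C8, with its methyl group, and C5, with its hydrogen, are the two ring-fusion carbons, each now with four single bonds, and the two hydroxyl groups stand on the C1-C3 double bond, one on each carbon. On geometries from B3LYP-D3(BJ)/def2-SVP throughout: electronic energies in the gas phase, with barriers from the minimum at the reactant end of the path. At B3LYP-D3(BJ)/def2-SVP this step's barrier is 95.0 kcal/mol, at ωB97M-V/def2-TZVP 92.2 kcal/mol: a move by -2.8 kcal/mol. In its class, 61 steps computed alike, the same change comes to -2.3 kcal/mol in the median and to between -3.2 kcal/mol and -1.2 kcal/mol in eight of ten: this step lies inside that span. What carries over to a next step computed alike is the barrier at B3LYP-D3(BJ)/def2-SVP plus the class's median, with an allowance of 1.1 kcal/mol, as an estimate of the barrier at ωB97M-V/def2-TZVP: in the class itself that held for eight of ten or more of the steps. If nothing is added, this step's barrier at B3LYP-D3(BJ)/def2-SVP is 2.8 kcal/mol off the one at ωB97M-V/def2-TZVP; adding the median gives 92.7 kcal/mol and leaves 0.5 kcal/mol: within the allowance. This step belongs to the 61 steps counted.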